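Start at the reactant end of the path, before any bond has started to change. The reaction as drawn, left to right: `N#CC[C:4]#[N+:1][N-:3][CH:2]=[CH2:7]>>N#CC[C:4]1=[N:1][N:3]=[CH:2][CH2:7]1`. As drawn, from left to right, this step is a 1,5-electrocyclisation of an N-vinyl nitrile imine.

The reactant, atom by atom. It holds an open chain of five reacting atoms: C4, N1, N3, C2, C7. C4 is triple-bonded to N1, N1 is singly bonded to N3, N3 is singly bonded to C2, and C2 is double-bonded to C7. The formal charges as drawn are plus on N1 and minus on N3, with none on the three carbons of the chain. The molecule as a whole is neutral.

Now what sits on these atoms. C4 carries a cyanomethyl group: a methylene joined to C4 on one side and to a cyano group on the other. That is the one substituent on the chain. C2 carries one hydrogen and C7 two hydrogens, so the vinyl end bears no group at all. N1 and N3 carry nothing beyond their neighbours in the chain.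

The product is a neutral five-membered ring of three carbons and two nitrogens, with no formal charges drawn. Going round it: C4, N1, N3, C2, C7, and back to C4. The two nitrogens are bonded to each other, and each has a double bond to a ring carbon: N1 to C4, N3 to C2. C7 is now a ring methylene, with single bonds to C4 and C2 and its two hydrogens. The cyanomethyl group stays on C4, outside the ring, and its cyano group is drawn the same on both sides.

Bond by bond, then. The two ends of the chain meet: C4-C7 forms, so the chain closes. That is the one bond that forms, and no bond breaks. N3-C2 rises to a double bond. C2-C7 drops to a single bond. C4-N1 is drawn triple on the left and double on the right. N3-N1 is drawn single on both sides. No atom leaves and none arrives, so reactant and product are isomers.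

How far a bond has come means the share that it has made of its change in Wiberg bond order between the path's two ends; energies are electronic, at B3LYP-D3(BJ)/def2-SVP, in the gas phase, counted from the minimum at the reactant end of the path. The barrier comes to 17.2 kcal/mol, the reaction energy to -41.1 kcal/mol. The saddle point has C4-C7 at 2.40 Å (bond order 0.33). 25%: so far the forming bond has come at the saddle point; over 104 steps of the class, computed alike, the median is 26%, and the middle eight tenths run from 25% to 28%: this step lies at the lower edge of that span, within a point of its end. Cut in two at their median reaction energy, -39.9 kcal/mol, these steps stand so: the more downhill half has its saddle points at a median of 26%, the other half at 27%: within a point of each other: in this class the two halves do not part; this step is of the more downhill half. Three classes, computed alike and ordered by their median reaction energies, each with that median and, behind it, the median of how far the bonds have come at its saddle points: this step's class, 104 steps: -39.9 kcal/mol, 26%; a 1,3-dipolar cycloaddition of a nitrone to a thiocarbonyl group, 32 steps: -15.2 kcal/mol, 34%; a five-centre loss of nitrous acid from a nitroalkane, 37 steps: +18.9 kcal/mol, 61%. A next step of this step's class has 2 points to allow for around the class's median: eight of ten or more of its steps keep within that. With the geometries unchanged, a better level, ωB97M-V/def2-TZVP, gives this step a reaction energy of -53.5 kcal/mol. ωB97M-V/def2-TZVP also gives this step a barrier of 13.1 kcal/mol, though there it is not clearly the better level. At ωB97M-V/def2-TZVP the median reaction energy for this step's class would be about -51 kcal/mol in place of -39.9 kcal/mol.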